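On the drawing `C[C@@H:4](/[N:1]=[CH:5]/O)[CH:9]=O>>C/[CH:4]=[N:1]\[C@H:5](O)[CH:9]=O`, a methyl group and an aldehyde group sit on C4, a hydroxyl group sits on C5, and N1 stands between these two carbons. A carbon-carbon bond forms, a carbon-carbon bond breaks, a carbon-nitrogen single bond becomes a double bond and a carbon-nitrogen double bond becomes a single bond: this pattern the step shares with the other members of its class, steps that start from one molecule, all from two public data sets, all recomputed at one level. Membership goes by the changing bonds and by which of them share an atom, not by what else the molecule bears; the largest member has 10 non-hydrogen atoms. The reactant is a single open-chain molecule. C4 is a stereocentre: beside the methyl group, the aldehyde carbon C9 and N1, it carries one hydrogen. N1 is joined to C5 by a double bond, and C5 carries one hydrogen as well as the hydroxyl group. C9 carries a hydrogen and a doubly bonded oxygen. In this step the aldehyde group changes its carbon partner: C4-C9 breaks and C5-C9 forms. C4-N1 rises to a double bond, and C5-N1 drops to a single bond. C9 is the atom shared by the two carbon-carbon bonds that change, and N1 is the atom shared by the two carbon-nitrogen bonds that change. At the saddle point the reacting atoms C4, N1, C5 and C9 form a ring of four atoms. In the product `C/[CH:4]=[N:1]\[C@H:5](O)[CH:9]=O`, C5 is the stereocentre and bears the aldehyde group, the hydroxyl group and one hydrogen, while C4 bears the methyl group and one hydrogen beside N1. B3LYP-D3(BJ)/def2-SVP, gas phase, for energies, geometries and harmonic frequencies alike; in this class one molecule passes through the saddle point, and both barriers count from the minimum at the reactant end of the path. At absolute zero the vibrations still hold energy, the zero-point energy; its change up to the saddle point corrects the electronic barrier. This step has an electronic barrier of 73.4 kcal/mol; with zero-point energy it stands at 71.0 kcal/mol: a correction of -2.4 kcal/mol. Among 139 steps of this class the correction runs from -3.7 kcal/mol to -1.7 kcal/mol in four cases of five, with -2.6 kcal/mol as its median; the step told here lies inside that range. A margin of 1.1 kcal/mol around the electronic barrier less 2.6 kcal/mol took in at least four in five of these steps: keep it for a further step. Here: 73.4 kcal/mol less 2.6 kcal/mol leaves 70.8 kcal/mol, against 71.0 kcal/mol computed: 0.2 kcal/mol apart, inside the margin.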